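`C[C:1](CO)=[CH2:10].Fc1cc(F)cc([C:9](=[O:2])[O:7][OH:4])c1>>C[C@:1]1(CO)[CH2:10][O:4]1.Fc1cc(F)cc([C:9]([OH:2])=[O:7])c1`

`C[C:1](CO)=[CH2:10].CC(C)[C:9](=[O:2])[O:7][OH:4]>>C[C@:1]1(CO)[CH2:10][O:4]1.CC(C)[C:9]([OH:2])=[O:7]`

Read from left to right, both reactions drawn here are of one class: each is an epoxidation of an alkene by a peracid (the Prilezhaev reaction).

The single change between the two structures is the group on C9: the 3,5-difluorophenyl member carries a 3,5-difluorophenyl ring at that carbon, the isopropyl member an isopropyl group. The alkene is the same in both reactions, an allylic alcohol whose C1 bears a methyl group and a hydroxymethyl group and is double-bonded to the methylene carbon C10. Each peracid contains the carbonyl carbon C9, doubly bonded to O2 and singly bonded to a peroxide chain that runs from O7 through O4 to H4. In both members, O4 passes to the alkene: C10-O4 and C1-O4 form, while O4-O7 and O4-H4 break. H4 passes to O2, where H4-O2 forms. C10-C1 drops to a single bond, C9-O2 drops to a single bond, and O7-C9 rises to a double bond. The varied group stands directly on C9, an atom that keeps its three neighbours while its bonds to O2 and O7 change order. C9 lies two bonds from O4. In the 3,5-difluorophenyl member, each fluorine atom stands on a ring carbon two ring bonds from the carbon attached to C9. The products of each reaction are an epoxide and a carboxylic acid. The epoxide is a three-membered ring, identical in the two reactions. The acid retains the varied group on C9, with the former H4 on O2 and with O7 as its carbonyl oxygen.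

Which barrier is the lower is said only for gaps over 1.0 kcal/mol; no structure is optimised anew for either level: the geometries are those of B3LYP-D3(BJ)/def2-SVP; both members' barriers are counted from the separated molecules; the numbers compared are electronic energies in the gas phase.

At B3LYP-D3(BJ)/def2-SVP the barrier is 5.0 kcal/mol for the 3,5-difluorophenyl member and 6.6 kcal/mol for the isopropyl member: the 3,5-difluorophenyl member has the lower one, by 1.6 kcal/mol.

At B3LYP-D3(BJ)/def2-TZVP, the 3,5-difluorophenyl member has a barrier of 7.8 kcal/mol and the isopropyl member one of 9.7 kcal/mol: the 3,5-difluorophenyl member has the lower one, by 1.9 kcal/mol.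

Between B3LYP-D3(BJ)/def2-SVP and B3LYP-D3(BJ)/def2-TZVP the two barriers move by +2.8 kcal/mol (the 3,5-difluorophenyl member) and +3.1 kcal/mol (the isopropyl member): the gap (the isopropyl member's barrier less the 3,5-difluorophenyl member's) goes from +1.6 kcal/mol to +1.9 kcal/mol and so moves by 0.3 kcal/mol.

Taking the counted pairs of the class together, 551 pairs of 404 reactions, a gap moves by 0.5 kcal/mol in the median where a barrier moves by 1.8 kcal/mol (sizes alone), and by 1.0 kcal/mol or less in eight pairs of ten; where the gap is called at B3LYP-D3(BJ)/def2-SVP, in 390 pairs, the order holds at B3LYP-D3(BJ)/def2-TZVP in 355, turns in none and is too close to call in 35; this pair is one of those counted.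

Where a further pair of the class comes in, the gap at B3LYP-D3(BJ)/def2-TZVP is usually found within 1.0 kcal/mol of the gap at B3LYP-D3(BJ)/def2-SVP; a single barrier is another matter: its median move, 1.8 kcal/mol, is at least twice the gap's, 0.5 kcal/mol; none of these numbers says how accurate either level is.

This pair's own move of the gap, 0.3 kcal/mol, lies within the 1.0 kcal/mol of eight in ten; and the order stands: the lower barrier is the 3,5-difluorophenyl member's at B3LYP-D3(BJ)/def2-SVP and at B3LYP-D3(BJ)/def2-TZVP.

How often such an estimate holds was counted on some computed cases of the class; for further cases it may hold less often.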